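`F[Si:7](F)(F)[CH2:6]/[CH:5]=[CH:4]/c1ccoc1`

Si7-C4 has to be made and Si7-C6 has to be broken in `F[Si:7](F)(F)[CH2:6]/[CH:5]=[CH:4]/c1ccoc1>>F[Si:7](F)(F)[C@H:4](c1ccoc1)[CH:5]=[CH2:6]`. As drawn, from left to right, this step is a 1,3-silyl shift of an allylsilane.

Read from the structures, the silicon with its three fluorine atoms starts on C6, a methylene end, and finishes on C4, the carbon that carries the furan ring. The chain between them changes as well: C6-C5 rises to a double bond and C5-C4 drops to a single bond. The silicon thus passes from one end of a three-carbon chain to the other. The five-membered ring with its oxygen stays as drawn on both sides, and so do the three silicon-fluorine bonds.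

Two questions are open. How high is the saddle point between these two structures? And how far does that number differ from one level of theory to the next?

The geometries come first. The saddle point and the minima on both sides were optimised at B3LYP-D3(BJ)/def2-SVP, the geometry's own level. M06-2X/6-31G(d) and PBE0-D3(BJ)/def2-TZVP enter as single points on those same geometries.

For the energies, what follows is electronic energy at B3LYP-D3(BJ)/def2-SVP in the gas phase, with each barrier counted from the reactant at its lowest located minimum, wherever nothing else is named.

What does a change of level do to the barrier? Take the two single-point levels in turn. Set against B3LYP-D3(BJ)/def2-SVP, M06-2X/6-31G(d)//B3LYP-D3(BJ)/def2-SVP lowers the barrier, counted from the reactant at its lowest located minimum, by 1.3 kcal/mol; both barriers are in electronic energy in the gas phase.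

Now the remaining level. Set against B3LYP-D3(BJ)/def2-SVP, PBE0-D3(BJ)/def2-TZVP//B3LYP-D3(BJ)/def2-SVP lowers the barrier, counted from the reactant at its lowest located minimum, by 1.9 kcal/mol; both barriers are in electronic energy in the gas phase.

With the shifts settled, how high is the saddle point itself at each level? On the geometries optimised at B3LYP-D3(BJ)/def2-SVP, the saddle point's and those of the minima on both sides, the barrier in electronic energy above the reactant at its lowest located minimum in the gas phase comes to 48.3 kcal/mol at B3LYP-D3(BJ)/def2-SVP, 47.0 kcal/mol at M06-2X/6-31G(d) and 46.4 kcal/mol at PBE0-D3(BJ)/def2-TZVP.

One question remains: what reaction energy separates the two ends of the step? The calculation assigns the step a reaction energy of 6.6 kcal/mol in electronic energy between the reactant and the product, each at its lowest located minimum at B3LYP-D3(BJ)/def2-SVP in the gas phase. Next comes a reaction energy of 6.1 kcal/mol in electronic energy between the reactant and the product, each at its lowest located minimum at M06-2X/6-31G(d)//B3LYP-D3(BJ)/def2-SVP in the gas phase. Then comes a reaction energy of 8.0 kcal/mol in electronic energy between the reactant and the product, each at its lowest located minimum at PBE0-D3(BJ)/def2-TZVP//B3LYP-D3(BJ)/def2-SVP in the gas phase.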